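Student: When someone quotes the barrier for this cycloaddition, which number do they mean?

Tutor: Let us begin with the molecules as drawn. In `COc1cccc([C:6]#[N+:9][O-:4])c1` the carbon C6 hangs on a benzene ring that carries a methoxy group in the meta position, and C6 continues through N9 to O4, which bears the formal negative charge. The partner `C1[CH:8]=[CH:2]1` is a three-membered ring whose double bond joins C8 and C2. In the product `COc1cccc([C:6]2=[N:9][O:4][C@@H:2]3C[C@H:8]23)c1` the bond C6-C8 forms and the bond O4-C2 forms, while C8-C2 drops to a single bond and C6-N9 drops from a triple to a double bond. The reacting atoms form a ring of five atoms at the saddle point.

The forecaster reasoned that the meta methoxy group would leave the dipole an ordinary aryl one. It thought that the small ring was the decisive partner and should need only slight distortion to reach the saddle point, so the barrier was expected to lie below that of a simple terminal alkene. For the reaction energy, the forecaster argued that trading pi bonds for two sigma bonds should release much energy, and that the opening of the ring's double bond would add to this.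

Now a convention is needed: the level is ωB97M-V/def2-TZVP//B3LYP-D3(BJ)/def2-SVP in the gas phase and the energies are given in electronic energy, unless something else is named; a barrier is counted from the separated molecules. For the climb itself the calculation finds a barrier of 9.4 kcal/mol in electronic energy above the separated molecules at ωB97M-V/def2-TZVP//B3LYP-D3(BJ)/def2-SVP in the gas phase. The blind forecast of 6.5 kcal/mol for the barrier in electronic energy above the separated molecules at ωB97M-V/def2-TZVP//B3LYP-D3(BJ)/def2-SVP in the gas phase was 2.9 kcal/mol too low. On the energy of the whole step, the blind forecast of -62.0 kcal/mol for the reaction energy in electronic energy between the separate, relaxed molecules of the two sides at ωB97M-V/def2-TZVP//B3LYP-D3(BJ)/def2-SVP in the gas phase was 13.9 kcal/mol too high.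

Next, the kind of energy. With the vibrational ground level included, going from electronic energy to electronic energy with zero-point energy at B3LYP-D3(BJ)/def2-SVP in the gas phase moves the barrier, counted from the separated molecules, by 0.8 kcal/mol, which counts as about the same. For the thermal step, going from electronic energy to enthalpy at B3LYP-D3(BJ)/def2-SVP in the gas phase moves the barrier, counted from the separated molecules, by 0.3 kcal/mol, which counts as about the same. Then comes the free energy: going from electronic energy to free energy (harmonic, 1 atm) at B3LYP-D3(BJ)/def2-SVP in the gas phase raises the barrier, counted from the separated molecules, by 12.4 kcal/mol. The standard state of a free energy for dissolved species fixes each species at a concentration of one mole per litre in place of a pressure of one atmosphere. With that state and the damped treatment of soft vibrations, the same saddle point has a barrier of 20.5 kcal/mol in free energy (low modes after Grimme, 1 M) above the separated molecules at ωB97M-V/def2-TZVP//B3LYP-D3(BJ)/def2-SVP in the gas phase.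

Other levels on the same geometries come next: the barrier in electronic energy above the separated molecules in the gas phase, always with the saddle point and the minima on both sides as optimised at B3LYP-D3(BJ)/def2-SVP, comes to 5.4 kcal/mol at B3LYP-D3(BJ)/def2-SVP, 10.3 kcal/mol at B3LYP/6-31G(d), 11.9 kcal/mol at M06-2X/def2-TZVP, 10.0 kcal/mol at ωB97X-D/6-311+G(d,p) and 9.4 kcal/mol at ωB97M-V/def2-TZVP. Finally the medium: going from the gas phase to the SMD (solvation model based on density) continuum model of acetonitrile at B3LYP-D3(BJ)/def2-SVP, in electronic energy, raises the barrier, counted from the separated molecules, by 1.6 kcal/mol, and going from the gas phase to the SMD (solvation model based on density) continuum model of toluene at B3LYP-D3(BJ)/def2-SVP, in electronic energy, raises the barrier, counted from the separated molecules, by 1.7 kcal/mol.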